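`C[C:8]#[CH:9].c1cc([S:4][OH:5])ccn1`

I start with the structures. The alkyne is terminal: C9 carries a hydrogen and C8 carries a methyl group. In the other molecule S4 stands on a pyridine ring, para to the ring nitrogen. S4 also carries O5, and O5 carries H5. Here is the reaction as drawn: `C[C:8]#[CH:9].c1cc([S:4][OH:5])ccn1>>C/[CH:8]=[CH:9]/[S@:4](c1ccncc1)=[O:5]`. I read the changes off it. H5 ends on C8, and C9 ends on S4. Two bonds form, C8-H5 and C9-S4. O5-H5 breaks. C8-C9 is triple on the left and double on the right, and S4-O5 goes from single to double. As drawn, from left to right, this step is a syn addition of a sulfenic acid to an alkyne over five centres, giving the vinyl sulfoxide.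

How high is the barrier of this step? Is that one number or several? Which kind of energy stands behind each one? I fix the convention now: the level is ωB97M-V/def2-TZVP//B3LYP-D3(BJ)/def2-SVP in the gas phase, the energies are given in electronic energy and a barrier is counted from the separated molecules, unless something else is named.

I begin with the bare electronic energy. The step has a 17.8 kcal/mol barrier in electronic energy above the separated molecules at ωB97M-V/def2-TZVP//B3LYP-D3(BJ)/def2-SVP in the gas phase. Now I add zero-point energy. I write down a 16.3 kcal/mol barrier in electronic energy with zero-point energy above the separated molecules at ωB97M-V/def2-TZVP//B3LYP-D3(BJ)/def2-SVP in the gas phase. The calculation then puts the step at a 15.7 kcal/mol barrier in enthalpy above the separated molecules at ωB97M-V/def2-TZVP//B3LYP-D3(BJ)/def2-SVP in the gas phase.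

Now I move to free energy. The same saddle point stands at a 27.2 kcal/mol barrier in free energy (harmonic, 1 atm) above the separated molecules at ωB97M-V/def2-TZVP//B3LYP-D3(BJ)/def2-SVP in the gas phase. I also note it as a shift: the barrier, counted from the separated molecules, rises by 9.4 kcal/mol when free energy (harmonic, 1 atm) takes the place of electronic energy at B3LYP-D3(BJ)/def2-SVP in the gas phase. Then I change the treatment of the low modes. That gives me a 27.9 kcal/mol barrier in free energy (low modes after Grimme, 1 atm) above the separated molecules at ωB97M-V/def2-TZVP//B3LYP-D3(BJ)/def2-SVP in the gas phase.

One setting remains, the standard state. For dissolved molecules, the standard state is the fixed reference concentration at which each species is counted, in place of a fixed reference pressure. I switch the harmonic free energy over to it and get a 25.3 kcal/mol barrier in free energy (harmonic, 1 M) above the separated molecules at ωB97M-V/def2-TZVP//B3LYP-D3(BJ)/def2-SVP in the gas phase. I do the same with the Grimme treatment and arrive at a 26.0 kcal/mol barrier in free energy (low modes after Grimme, 1 M) above the separated molecules at ωB97M-V/def2-TZVP//B3LYP-D3(BJ)/def2-SVP in the gas phase.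

Now I turn to the end of the path. The step ends at the vinyl sulfoxide `C/C=C/[S@@](=O)c1ccncc1`. The geometry level gives a -13.0 kcal/mol reaction energy in electronic energy between the minima at the two ends of the path at B3LYP-D3(BJ)/def2-SVP in the gas phase. The step has a -19.8 kcal/mol reaction energy in electronic energy between the minima at the two ends of the path at ωB97M-V/def2-TZVP//B3LYP-D3(BJ)/def2-SVP in the gas phase.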